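Both reactants are five-membered rings of four carbons and one sulfur, and the sulfur carries two oxygens: `C[C@:6]1(c2ccc(C#N)cc2)[CH:5]=[CH:2][CH2:3][S:8]1(=O)=O` and `CC(C)C[C@@:6]1(C)[CH:5]=[CH:2][CH2:3][S:8]1(=O)=O`. In each ring, S8 is bonded to the methylene carbon C3 on one side and to the quaternary carbon C6 on the other, while C5 and C2 share the ring double bond. C6 carries a methyl group in both molecules. Its remaining group is the one change in the pair: 4-cyanophenyl in one member, isobutyl in the other. The step breaks C6-S8 and C3-S8. C6-C5 and C2-C3 rise to double bonds, and C5-C2 drops to a single bond. The products are sulfur dioxide, `O=S=O`, and the dienes `C=C/C=C(\C)c1ccc(C#N)cc1` and `C=C/C=C(\C)CC(C)C`. The varied group therefore stands directly on an atom that loses a bond.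

The forecaster reasoned that C6 would move from tetrahedral toward trigonal at the transition state. An aryl group on C6 should conjugate with the developing double bond to C5, and the cyano group in the para position should extend that conjugation. The forecaster argued that such a group would stabilise the transition state relative to the reactant. An isobutyl group would offer only weak help. The forecaster concluded that the 4-cyanophenyl member would have the lower barrier. It expected the difference between the members to be limited, since the aryl conjugation would be only partial at the transition state.

Unless something else is named, an energy here is an electronic energy at ωB97M-V/def2-TZVP on geometries from B3LYP-D3(BJ)/def2-SVP in the gas phase, and a barrier is counted from the reactant at its lowest located minimum. The blind forecast that the 4-cyanophenyl member would have the lower barrier holds: the barrier in electronic energy above the reactant at its lowest located minimum at ωB97M-V/def2-TZVP//B3LYP-D3(BJ)/def2-SVP in the gas phase for the isobutyl member, 36.0 kcal/mol, is higher than that for the 4-cyanophenyl member, 32.6 kcal/mol. On the size of the gap, the blind forecast of 2.5 kcal/mol for the gap by which the 4-cyanophenyl member would lie below the other, both barriers taken in electronic energy above the reactant at its lowest located minimum at ωB97M-V/def2-TZVP//B3LYP-D3(BJ)/def2-SVP in the gas phase, came out 0.9 kcal/mol too small, which counts as a hit. The barrier in electronic energy above the reactant at its lowest located minimum at ωB97M-V/def2-TZVP//B3LYP-D3(BJ)/def2-SVP in the gas phase of the 4-cyanophenyl member lies 3.4 kcal/mol below that of the isobutyl member.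

The bond to ask about next is C6-S8, the one at the carbon that bears the varied group. C6-S8 at the transition state of the 4-cyanophenyl member, 2.45 Å, is shorter than that bond at the transition state of the isobutyl member, 2.53 Å. The bond orders are of Wiberg's kind, in the IAO basis, at B3LYP-D3(BJ)/def2-SVP. The share of its change in bond order that C6-S8 has made at the transition state of the isobutyl member, 69%, and that at the transition state of the 4-cyanophenyl member, 64%, are about the same. The other carbon-sulfur bond, C3-S8, lies at the methylene end of the ring. C3-S8 at the transition state of the isobutyl member, 2.18 Å, is shorter than that bond at the transition state of the 4-cyanophenyl member, 2.29 Å, and the share of its change in bond order that C3-S8 has made at the transition state of the 4-cyanophenyl member, 53%, is larger than that at the transition state of the isobutyl member, 45%.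

Within each member the two bonds can now be set side by side. For the isobutyl member, C6-S8 at the transition state of the isobutyl member, 2.53 Å, is longer than C3-S8, 2.18 Å, and C6-S8 is further along than C3-S8 at the transition state of the isobutyl member. For the 4-cyanophenyl member, C3-S8 at the transition state of the 4-cyanophenyl member, 2.29 Å, is shorter than C6-S8, 2.45 Å. The transition state is central in both members. For the end of the step, where diene and sulfur dioxide stand apart, the reaction energy in electronic energy between the separate, relaxed molecules of the two sides at ωB97M-V/def2-TZVP//B3LYP-D3(BJ)/def2-SVP in the gas phase for the isobutyl member, 15.9 kcal/mol, is higher than that for the 4-cyanophenyl member, 13.7 kcal/mol. A second pair of barriers comes from the level used for the geometries. The barrier in electronic energy above the reactant at its lowest located minimum at B3LYP-D3(BJ)/def2-SVP in the gas phase for the isobutyl member, 22.5 kcal/mol, is higher than that for the 4-cyanophenyl member, 18.0 kcal/mol.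

Does the barrier in this pair go along with the C3-S8 distance at the transition state? In this pair the lower barrier in electronic energy above the reactant at its lowest located minimum at ωB97M-V/def2-TZVP//B3LYP-D3(BJ)/def2-SVP in the gas phase goes with the longer C3-S8 distance at the transition state.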